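`COC[Si:2](C)(C)[N:6](C)[C:9](C)=[O:8]>>COC[Si:2](C)(C)[O:8]/[C:9](C)=[N:6]/C`

`C[C:9](=[O:8])[N:6](C)[Si:2](C)(C)c1ccoc1>>C/[C:9]([O:8][Si:2](C)(C)c1ccoc1)=[N:6]\C`

The pair shown is made of two reactions of a single class: from left to right as drawn, a 1,3-shift of a silyl group from nitrogen to oxygen each time.

Same in both reactions: the four reacting atoms, Si2, N6, C9 and O8, and how they are connected on each side. On the left-hand side, for the methoxymethyl member and the 3-furyl member alike, Si2 carries two methyl groups and is bonded to N6. N6 carries a methyl group and is bonded to C9, and C9 carries a methyl group and has a double bond to O8. On the right-hand side, Si2 is bonded to O8, O8 is bonded to C9, and C9 has a double bond to N6. New on the right: the Si2-O8 bond forms, and N6-C9 rises to a double bond. Gone from the left: the Si2-N6 bond breaks, and C9-O8 drops to a single bond.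

The one group that differs sits directly on Si2, an atom whose bonds change, on both sides. In the methoxymethyl member it is a methoxymethyl group, bonded to Si2 through its methylene carbon, which carries the methoxy oxygen. In the 3-furyl member it is a 3-furyl group, bonded to Si2 through a ring carbon. That ring has five atoms, one of them oxygen.

The same structures, those optimised in the gas phase, are used in both media; the reaction energies compared are electronic ones, from the single level B3LYP-D3(BJ)/def2-SVP; a difference of 1.0 kcal/mol or less is too close to call; above that, the lower reaction energy is the more negative or less positive one; for both members the reaction energy is taken between the reactant and the product, each at its lowest located minimum, right-hand side less left-hand side.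

The methoxymethyl member's reaction energy in the gas phase amounts to 5.9 kcal/mol, the 3-furyl member's to 4.6 kcal/mol, so that the 3-furyl member lies 1.3 kcal/mol lower.

Taken in a conductor-like polarizable continuum model of acetonitrile, the reaction energy is 7.7 kcal/mol in the methoxymethyl member's case and 6.6 kcal/mol in the 3-furyl member's, so that the 3-furyl member lies 1.1 kcal/mol lower.

On paper, the 3-furyl member's reaction forwards and the methoxymethyl member's backwards add up to an exchange, whose energy is the 3-furyl member's reaction energy less the methoxymethyl member's.

The step from the gas phase to the conductor-like model of acetonitrile changes the reaction energy of the methoxymethyl member by +1.8 kcal/mol and that of the 3-furyl member by +2.0 kcal/mol; with its sign, the difference is -1.3 kcal/mol before and -1.1 kcal/mol after the change, 0.2 kcal/mol apart.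

Within the class (216 counted pairs from 160 reactions), a pair's difference changes by a median of 0.4 kcal/mol, against 2.0 kcal/mol for a reaction energy alone, both as sizes; in eight pairs out of ten the change is 0.6 kcal/mol or less; of 95 pairs with a lower member in the gas phase, that member is still the lower in the conductor-like model of acetonitrile in 68, the other one in none, and the call is too close in 27; that count includes this pair.

If the pair is a new one of this class, no correction is applied: the difference in the gas phase is taken over in the conductor-like model of acetonitrile, and eight times out of ten that misses by 0.6 kcal/mol or less; in 68 of the 95 ranked pairs the lower member stays the same; one reaction energy alone shifts by 2.0 kcal/mol in the median, at least double the 0.4 kcal/mol of a difference; the counts compare one setting with the other and give no verdict on the continuum model.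

This pair: a change of 0.2 kcal/mol in the difference, within the 0.6 kcal/mol that covers eight pairs in ten; the ranking is the same both times: the 3-furyl member lies lower in the gas phase and in the conductor-like model of acetonitrile.

How often such an estimate holds was counted on some computed cases of the class; for further cases it may hold less often.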